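`C[C@@:7]1([CH:2]=O)[CH:8]=[CH:4][CH:5]=[C:1]1C1CCCC1>>C[C:7]1=[C:1](C2CCCC2)[CH:5]=[CH:4][C@H:8]1[CH:2]=O`

`C[C@:7]1([CH:2]=O)[CH:8]=[CH:4][CH:5]=[C:1]1c1ccccc1F>>C[C:7]1=[C:1](c2ccccc2F)[CH:5]=[CH:4][C@@H:8]1[CH:2]=O`

Taken from left to right as drawn, the one reaction is a [1,5]-sigmatropic shift of an acyl group around a cyclopentadiene ring and so is the other.

Both reactions share one frame. In the cyclopentyl member and the 2-fluorophenyl member alike, the left-hand side is a five-membered carbon ring with two ring double bonds, a saturated ring carbon that bears a methyl group and a formyl group, and one other substituent on a neighbouring ring carbon. In labels, C7 is that saturated carbon on the left-hand side, C2 is the formyl carbon, and the ring runs C7, C8, C4, C5, C1 in that sequence. On the right-hand side of each reaction, C8 is the saturated ring carbon, bearing a hydrogen and the formyl group, and the methyl group stands on C7, now a carbon of a ring double bond. The new bond is C2-C8, and C2-C7 is lost. C8-C4 and C5-C1 drop to single bonds, while C7-C1 and C4-C5 rise to double bonds.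

The one group that differs between the members is the substituent on C1: a cyclopentyl ring in the cyclopentyl member, a 2-fluorophenyl ring in the 2-fluorophenyl member, with the fluorine on the ring carbon next to the one attached to C1. On both sides of each reaction this group stands on C1, an atom whose two ring bonds change between single and double. C1 is bonded to C7, which holds C2 on the left-hand side. C1 has no bond to C8, which holds C2 on the right-hand side; C7 lies between them.

The four reaction energies are electronic energies, computed for the gas phase; for both members the reaction energy is taken between the reactant and the product, each at its lowest located minimum, right-hand side less left-hand side; the structures of reactants and products were optimised once, at B3LYP-D3(BJ)/def2-SVP, and both levels use them; lower means further towards the negative; at 1.0 kcal/mol or less apart, two reaction energies are too close to call.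

At B3LYP/def2-SVP, -1.8 kcal/mol is computed as the reaction energy of the cyclopentyl member, -0.4 kcal/mol as that of the 2-fluorophenyl member; the cyclopentyl member's reaction energy is the lower of the two, by 1.4 kcal/mol.

The cyclopentyl member's reaction energy at B3LYP-D3(BJ)/def2-SVP amounts to 0.1 kcal/mol, the 2-fluorophenyl member's to 1.1 kcal/mol; neither is named as the lower, since 1.0 kcal/mol is too close to call.

The 2-fluorophenyl member's reaction energy less the cyclopentyl member's equals the energy of an exchange on paper, in which the 2-fluorophenyl member's reaction runs forwards and the cyclopentyl member's backwards.

From B3LYP/def2-SVP to B3LYP-D3(BJ)/def2-SVP, +1.9 kcal/mol is the shift of the cyclopentyl member's reaction energy and +1.5 kcal/mol that of the 2-fluorophenyl member's: the difference goes from +1.4 kcal/mol to +1.0 kcal/mol, a change of 0.4 kcal/mol.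

Within the class (155 counted pairs from 129 reactions), by size, reaction energies shift by 0.9 kcal/mol in the median and differences change by 0.3 kcal/mol; eight in ten differences change by no more than 0.8 kcal/mol; ranking is possible at B3LYP/def2-SVP for 77 pairs: at B3LYP-D3(BJ)/def2-SVP the ranking comes out the same in 66, opposite in none, too close to call in 11; that count includes this pair.

Given a further pair from this class, estimate the difference at B3LYP-D3(BJ)/def2-SVP by the one at B3LYP/def2-SVP; eight times out of ten the two lie within 0.8 kcal/mol; the lower member stays the lower in 66 of 77 pairs that can be ranked; one reaction energy alone shifts by 0.9 kcal/mol in the median, at least double the 0.3 kcal/mol of a difference; the 0.8 kcal/mol reflects how the differences scatter, not how accurate either level is.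

This pair: a change of 0.4 kcal/mol in the difference, within the 0.8 kcal/mol that covers eight pairs in ten; the ranking that can be given at B3LYP/def2-SVP, with the cyclopentyl member lower, is too close to call at B3LYP-D3(BJ)/def2-SVP.

How often such an estimate holds was counted on some computed cases of the class; for further cases it may hold less often.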